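A forecaster handed this case sees structures and little else: the two reactants, the product, the bonds that change, and the level and medium of the calculation to come. It sees no energy, no length, no bond order and no charge from that calculation. What it has in front of it is the reaction `[CH2:5]=[N+:2]=[N-:1].COC(OC)[C:6]#[CH:3]>>COC(OC)[C:6]1=[CH:3][CH2:5][N:2]=[N:1]1`. The step drawn here, read from left to right, is a 1,3-dipolar cycloaddition of a diazo compound to an alkyne. Partner A is `[CH2:5]=[N+:2]=[N-:1]`, which bears N1, N2 and C5, and partner B is `[CH:3]#[C:6]C(OC)OC`, which bears C3 and C6.

The drawing can be read without any computing. Partner A is a chain of three heavy atoms, with C5 at one end and N1 at the other. N2 bears the formal positive charge and N1 the formal negative charge. Partner B is a terminal alkyne: C3 carries a hydrogen, and C6 carries the carbon that holds two methoxy groups. Two bonds form, C5-C3 and N1-C6. C5-N2 drops to a single bond. C3-C6 is drawn triple on the left and double on the right. The ring of the product has five atoms: C6, C3, C5, N2 and N1.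

From these structures the forecaster reasoned that the acetal group on C6 would withdraw electrons weakly through its two oxygen atoms. That group should lower the empty orbital of the alkyne somewhat and should make C5 the leading nucleophile. The forecaster expected the distance for N1-C6 to remain the longer of the two forming distances at the saddle point. It also thought that the acetal group would delay the closure at C6. The forecaster argued that an alkyne would be a poorer dipolarophile than a comparable alkene because its in-plane pi system must bend. The forecaster concluded with a figure for the barrier above the complex of the two partners. The forecaster reasoned that both forming bonds would still be long at the saddle point and that the alkyne would be only partly bent. It concluded that a strongly exothermic ring closure would have an early transition state.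

The calculation takes up these questions one at a time, beginning with the path and the geometry of its saddle point. In the calculation, the path runs in one stage. The optimised saddle point has C5-C3 at 2.23 Å at the transition state. The forecast of 2.22 Å for C5-C3 proved 0.01 Å too short, which counts as a hit. The other forming bond appears with N1-C6 at 2.36 Å. The forecast of 2.50 Å for N1-C6 proved 0.14 Å too long, which counts as a hit. For scale, the product structure has C5-C3 at 1.49 Å at the product end of the path and N1-C6 at 1.43 Å.

Distances alone do not describe the electronic state of these bonds, and the next measure needs a definition: bond orders are Wiberg bond orders in the IAO basis and charges are IAO charges, at B3LYP-D3(BJ)/def2-SVP. The saddle point carries a C5-C3 bond order of 0.32 at the transition state and an N1-C6 bond order of 0.23. The three bonds named by the calculation within the partners stand at a C5-N2 bond order of 1.33, a C3-C6 bond order of 2.58 and an N2-N1 bond order of 2.31. Set against the whole path, C5-C3 has made 31% of its change in bond order, and N1-C6 has made 21% of its change in bond order. On average the two forming bonds stand at 26% of their change in bond order. The blind forecast that the transition state would be early holds: the saddle point is early.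

The charges can then be read in pairs, each atom in the reactant beside the same atom at the saddle point. For the carbon end of partner A the pair is C5 with a charge of -0.42 e at the reactant end of the path and C5 with a charge of -0.29 e at the transition state. For its terminal nitrogen the pair is N1 with a charge of -0.17 e at the reactant end of the path and N1 with a charge of -0.09 e at the transition state. On partner B, the hydrogen-bearing carbon gives C3 with a charge of -0.20 e at the reactant end of the path and C3 with a charge of -0.22 e at the transition state, and the other alkyne carbon gives C6 with a charge of -0.05 e at the reactant end of the path and C6 with a charge of -0.09 e at the transition state. Between the two molecules, partner A has given up 0.11 e of charge at the transition state, and partner B has taken up 0.11 e of charge at the transition state.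

Energies remain, and their convention needs stating once: the level is ωB97M-V/def2-TZVP//B3LYP-D3(BJ)/def2-SVP in the gas phase, the energies are given in electronic energy with zero-point energy and a barrier is counted from the complex of the two partners, unless something else is named. The orbitals of the two partners come in this order. Partner A has the HOMO of partner A at -6.1 eV at B3LYP-D3(BJ)/def2-SVP and the LUMO of partner A at -1.4 eV at B3LYP-D3(BJ)/def2-SVP. Partner B has the HOMO of partner B at -7.5 eV at B3LYP-D3(BJ)/def2-SVP and the LUMO of partner B at 0.7 eV at B3LYP-D3(BJ)/def2-SVP. Pairing them across the two molecules, the gap from the HOMO of partner A to the LUMO of partner B at B3LYP-D3(BJ)/def2-SVP, 6.8 eV, is larger than the gap from the HOMO of partner B to the LUMO of partner A at B3LYP-D3(BJ)/def2-SVP, 6.1 eV.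

The two ends of the path are separated by a reaction energy of -48.8 kcal/mol at ωB97M-V/def2-TZVP//B3LYP-D3(BJ)/def2-SVP in the gas phase, in electronic energy with zero-point energy, between the minima at the two ends of the path. The cost of reaching the saddle point can be divided between the partners. Here, the electronic distortion energy of partner B at B3LYP-D3(BJ)/def2-SVP in the gas phase, 8.1 kcal/mol, is smaller than that of partner A, 15.9 kcal/mol. Once the attraction between the distorted molecules enters, the 15.9 kcal/mol of electronic energy to distort partner A, the 8.1 kcal/mol of electronic energy to distort partner B and the electronic interaction energy of -12.5 kcal/mol between them add up to the barrier of 11.5 kcal/mol in electronic energy above the separated molecules at B3LYP-D3(BJ)/def2-SVP in the gas phase.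

The height of the step in the convention of this discussion is the remaining quantity. The calculation arrives at a barrier of 20.0 kcal/mol at ωB97M-V/def2-TZVP//B3LYP-D3(BJ)/def2-SVP in the gas phase, in electronic energy with zero-point energy, above the complex of the two partners. The blind forecast of 13.0 kcal/mol for the barrier in electronic energy with zero-point energy above the complex of the two partners at ωB97M-V/def2-TZVP//B3LYP-D3(BJ)/def2-SVP in the gas phase proved 7.0 kcal/mol too low.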